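Start with the drawing, and read off which groups sit on the reacting atoms: `C[SiH:9](C)[C:2](c1cccc(C#N)c1)=[O:1]>>C[SiH:9](C)[O:1][C:2]c1cccc(C#N)c1`. As drawn, from left to right, this step is a 1,2-shift of silicon from carbon to oxygen in an acylsilane. What stands on the left? A benzene ring carrying a cyano group, and meta to that group the ring bears C2, the carbonyl carbon. C2 is double-bonded to O1 and single-bonded to Si9. And what do you find at silicon? Si9 carries two methyl groups and one hydrogen beside its bond to C2. What stands on the right? An isomer of the left side, in which O1 bridges Si9 and C2. Now ask which bonds change, and name them by their atoms. Si9-O1 is the new bond on the product side. Si9-C2 is gone. C2-O1 drops to a single bond. What does that leave at C2? Count its bonds in the drawing on the right: you have two, one to O1 and one to the ring, and that makes C2 a carbene carbon as drawn. And O1? On the left you see it bound to one atom, on the right to two. Both sides are neutral as drawn, each a single molecule of the same formula. Each reaction energy is the difference between the reactant and the product, each at its lowest located minimum: what the product side has, less what the reactant side has; in this class one molecule becomes another; geometries, harmonic frequencies and energies are all computed at B3LYP-D3(BJ)/def2-SVP in the gas phase. In electronic energy the reaction energy is 30.5 kcal/mol, with zero-point energy 29.7 kcal/mol: this step's correction comes to -0.8 kcal/mol. The correction is a change in zero-point energy, the energy that every vibration keeps even at absolute zero: as many molecules leave as entered, and what changes is how stiff the vibrations are. Whatever the class, over 14,077 computed steps in which one molecule becomes another, the largest with 26 non-hydrogen atoms, the correction has a median of 0.0 kcal/mol, and four in five lie between -0.9 kcal/mol and +1.8 kcal/mol; for any such step of a class not counted here the electronic reaction energy stands as the estimate; margin 1.8 kcal/mol. In this class by itself 105 steps are counted: a median correction of -0.7 kcal/mol, with four in five from -0.9 kcal/mol to -0.3 kcal/mol; the step told here stands inside that range. Knowing the class sharpens the estimate: take 0.7 kcal/mol off the electronic reaction energy of a further step to reach the one with zero-point energy, margin 0.4 kcal/mol, as far as that range reaches from the median; both margins are on the correction between the two kinds of energy, neither on the level's own error. Worked on this step, the rule by the count of molecules keeps 30.5 kcal/mol; computed: 29.7 kcal/mol; 0.8 kcal/mol apart, inside the count's margin of 1.8 kcal/mol. The class's rule yields 30.5 kcal/mol less 0.7 kcal/mol, that is 29.8 kcal/mol, and leaves 0.1 kcal/mol to the computed 29.7 kcal/mol: inside the class's margin of 0.4 kcal/mol; of the two the class's rule lands nearer.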